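The reaction `O=[S@@:1](C1OCCO1)[O:7][CH2:2][C:5]#[CH:3]>>O=[S@:1](C1OCCO1)([CH:3]=[C:5]=[CH2:2])=[O:7]` makes C3-S1 and breaks C2-O7. As drawn, from left to right, this step is a [2,3] rearrangement of a propargyl sulfinate to an allenyl sulfone. In the reactant, S1 carries three groups: a doubly bonded oxygen that bears no label, the singly bonded O7, and a saturated five-membered ring of three carbons and two oxygens. That ring is attached through its carbon lying between the two ring oxygens. O7 links S1 to the methylene carbon C2, which is bonded to C5, and C5 is triply bonded to C3, a carbon bearing one hydrogen. Across the step, C3-C5 drops to a double bond, C5-C2 rises to a double bond, and O7-S1 rises to a double bond. The new chain has C5 between two double bonds, with two hydrogens on C2 and one on C3. In the product, S1 carries four attachments: two doubly bonded oxygens, one of them O7, the ring carbon and C3. At the saddle point, S1, O7, C2, C5 and C3 are the reacting atoms, and they form a ring of five atoms. One level serves throughout, B3LYP-D3(BJ)/def2-SVP, and the energies are electronic; nothing was optimised in a solvent model: the gas-phase geometries are kept, and the energy in such a model is computed on them as they are; each barrier stands above the reactant at its lowest located minimum. This step has a barrier of 34.5 kcal/mol in the gas phase and one of 31.4 kcal/mol in a conductor-like polarizable continuum model of acetonitrile: the change of medium shifts the barrier by -3.1 kcal/mol. Looking at all 79 counted steps of this class, the shifts centre on a median of -1.9 kcal/mol, with eight of ten inside -3.1 kcal/mol to -1.3 kcal/mol; this step belongs to those counted and lies at the lower edge of that span. Turning to a further step of this class, the barrier in the gas phase less 1.9 kcal/mol serves as the estimate of the one in the conductor-like model of acetonitrile; the margin on that is 1.2 kcal/mol, the span's greatest distance from the median; such a margin leaves the continuum model's own error aside; the margin of this class is larger than half of its median shift (1.2 kcal/mol against 1.9 kcal/mol): in eight of ten counted steps the barrier shifts the same way, by -3.1 kcal/mol at one end and -1.3 kcal/mol at the other. With this step's own numbers the rule reads 34.5 kcal/mol less 1.9 kcal/mol, or 32.6 kcal/mol, and the calculation in the conductor-like model of acetonitrile has 31.4 kcal/mol, and that leaves 1.2 kcal/mol, inside the margin; without the 1.9 kcal/mol of the rule the gap is 3.1 kcal/mol. A basis as small as def2-SVP describes oxidised sulfur poorly. B3LYP-D3(BJ)/def2-SVP puts this step's gas-phase barrier too high: on the same geometries ωB97M-V/def2-TZVP gives 29.0 kcal/mol.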